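Which bonds change in the step `Fc1ccccc1[C:10]1=[C:1](Cl)[C:8](=[O:4])[C:2](=[O:9])[O:6]1>>[O+:9]#[C-:2].Fc1ccccc1[C:10](=[O:6])[C:1](Cl)=[C:8]=[O:4]`, and what barrier belongs to it? On the left stands `[O:9]=[C:2]1[O:6][C:10](c2ccccc2F)=[C:1](Cl)[C:8]1=[O:4]`, a five-membered ring made of C10, C1, C8, C2 and O6. C10 carries a phenyl ring with fluorine ortho to the point of attachment, and a double bond joins it to C1, which carries chlorine. C8, the neighbour of C1, is a ketone carbon with O4 as its carbonyl oxygen. C2, the neighbour of C8, bears the carbonyl oxygen O9 and the ring oxygen O6, so C2 is the carbonyl carbon of a cyclic ester, and O6 links it back to C10. No ring atom bears hydrogen. The step drawn here, read from left to right, is a loss of carbon monoxide from a furan-2,3-dione to an alpha-oxoketene.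

Two bonds break, and both end at C2: O6-C2 and C2-C8. C2 and O9 leave the ring as `[C-:2]#[O+:9]`, in which the C2-O9 bond rises to a triple bond, with a formal negative charge drawn on C2 and a formal positive charge on O9. What remains is the open chain `[O:4]=[C:8]=[C:1](Cl)[C:10](=[O:6])c1ccccc1F`. In it the O6-C10 bond rises to a double bond, which makes C10 a ketone carbon bearing the fluorinated phenyl ring. The C1-C10 bond drops to a single bond, and the C8-C1 bond rises to a double bond. C1 bears chlorine and links C10 to C8, and C8 now has two double bonds, one to C1 and one to O4: the ketene end of the chain.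

The geometries come from B3LYP-D3(BJ)/def2-SVP; the barriers, electronic energies in the gas phase, count from the reactant at its lowest located minimum. This step's barrier is 32.8 kcal/mol at M06-2X/def2-TZVP and 31.2 kcal/mol at ωB97M-V/def2-TZVP: it moves by -1.6 kcal/mol. Among the 219 steps of its class computed alike the median move is -1.0 kcal/mol; between -1.5 kcal/mol and -0.4 kcal/mol lie eight of ten: this step lies under the lower end of that span. A next step of this class computed alike: its barrier at M06-2X/def2-TZVP plus the class's median, give or take 0.6 kcal/mol, is what to expect at ωB97M-V/def2-TZVP: it held in eight of ten or more of these steps. Held against this step: the sum, 31.8 kcal/mol, lies 0.6 kcal/mol from the barrier at ωB97M-V/def2-TZVP, 31.2 kcal/mol: inside the allowance.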